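`COC(=O)[C:2](=[CH2:7])[C:4](C(=O)OC)=[N+:9]=[N-:8]`

An ester group sits on each of two neighbouring carbons, C2 and C4, in the reaction as drawn: `COC(=O)[C:2](=[CH2:7])[C:4](C(=O)OC)=[N+:9]=[N-:8]>>COC(=O)[C:2]1=[C:4](C(=O)OC)[N:9]=[N:8][CH2:7]1`. The step drawn here, read from left to right, is a 1,5-electrocyclisation of a vinyldiazo compound to a 3H-pyrazole.

What does the open molecule hold at its reacting atoms? C2 bears its ester group, a single bond to C4 and a double bond to the methylene carbon C7, which carries two hydrogens. C4 bears the second ester group and the diazo group. Of the two nitrogens, the inner one, N9, is double-bonded to C4 and carries the positive formal charge. The terminal one, N8, carries the negative formal charge. The reacting atoms thus form an open chain of five: C7, C2, C4, N9, N8. One end of this chain is a methylene carbon and the other end is a nitrogen.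

Which bonds change as drawn? One bond forms: C7-N8 joins the two ends of the chain. C7-C2 drops to a single bond. C2-C4 rises to a double bond, and C4-N9 drops to a single bond. Between N9 and N8, a double bond stands on both sides of the arrow. The drawn structures lose no atom, and reactant and product are isomers.

Where do the ester groups stand in all this? The ester on C2 stands next to C7, an atom of the new bond. The ester on C4 stands next to N9. Each ester group is drawn alike on both sides of the arrow.

What is new in the product? It holds a five-membered ring of three carbons and two nitrogens. C7 keeps its two hydrogens and now bears N8, C2 and C4 share the ring's carbon-carbon double bond, and neither nitrogen carries a formal charge.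

B3LYP-D3(BJ)/def2-SVP, gas phase, for energies, geometries and harmonic frequencies alike; in this class one molecule passes through the saddle point, and both barriers count from the reactant at its lowest located minimum.

Zero-point energy is what a molecule's vibrations keep at absolute zero; a barrier takes in its change from starting point to saddle point.

This reaction's barrier: 31.8 kcal/mol in electronic energy, 30.4 kcal/mol with zero-point energy; the correction is -1.4 kcal/mol.

57 reactions counted for the class: a median correction of -1.0 kcal/mol, four in five between -1.2 kcal/mol and -0.8 kcal/mol.

Taking 1.0 kcal/mol off the electronic barrier of each of these reactions gave the one with zero-point energy to within 0.2 kcal/mol in at least four cases in five: the margin to keep.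

For this reaction the median correction gives 30.8 kcal/mol, the computed barrier 30.4 kcal/mol: a gap of 0.4 kcal/mol, outside the margin.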